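`COC/[CH:4]=[CH:9]/[CH:3]=[CH:6]/C.C[C:7]#[C:8]C#N`

The ring of atoms in which the bonds change has six members, all carbon, C4, C9, C3, C6, C8 and C7, and it can be traced in this reaction: `COC/[CH:4]=[CH:9]/[CH:3]=[CH:6]/C.C[C:7]#[C:8]C#N>>COC[C@@H:4]1[CH:9]=[CH:3][C@H:6](C)[C:8](C#N)=[C:7]1C`. As drawn, from left to right, this step is a Diels-Alder reaction with an alkyne as the dienophile. One reactant, `C/[CH:6]=[CH:3]/[CH:9]=[CH:4]/COC`, is an open chain whose diene unit runs C4, C9, C3, C6, with both double bonds drawn trans. The end of the diene at C4 carries a methoxymethyl group, and the end at C6 carries a methyl group. The other reactant, `C[C:7]#[C:8]C#N`, is a short alkyne whose triple bond joins C7 and C8; C7 carries a methyl group and C8 a cyano group. The product, `COC[C@@H:4]1[CH:9]=[CH:3][C@H:6](C)[C:8](C#N)=[C:7]1C`, is a single molecule built on a six-membered carbocycle with two ring double bonds. Two bonds form: C6-C8 joins the methyl-bearing end of the diene to the cyano-bearing alkyne carbon, and C4-C7 joins the methoxymethyl-bearing end to the methyl-bearing alkyne carbon. C4-C9 and C3-C6 each drop to a single bond. C3-C9 rises to a double bond. The triple bond C8-C7 becomes a double bond. No atom leaves either molecule. C4 and C6 each carry four single bonds in the product and are drawn as stereocentres. For both reaction energies the reactant side's energy is taken off the product side's: a difference between the separate, relaxed molecules of the two sides; energies, geometries and harmonic frequencies alike come from B3LYP-D3(BJ)/def2-SVP, gas phase; throughout this class two molecules become one. In electronic energy the reaction energy is -60.1 kcal/mol, with zero-point energy -54.7 kcal/mol: this step's correction comes to +5.4 kcal/mol. Every vibration keeps some energy even at absolute zero, its zero-point energy; where two molecules join, part of their translation and rotation turns into new vibrations, which add to the product side's zero-point energy. Over 22,029 computed steps of every class in which two molecules become one (up to 28 non-hydrogen atoms), +4.5 kcal/mol is the median correction, and from +3.4 kcal/mol to +5.6 kcal/mol lie four in five; for a step whose class is not counted, that gives: electronic reaction energy plus 4.5 kcal/mol, margin 1.1 kcal/mol. That count is mostly of cycloadditions, though, and a whole class of any kind can lie outside its margin. Counting this class alone, 121 steps give a median correction of +4.5 kcal/mol, four in five between +3.7 kcal/mol and +5.2 kcal/mol; this step lies over that range. The finer rule puts the reaction energy with zero-point energy of a further step of the class at its electronic reaction energy plus 4.5 kcal/mol, margin 0.8 kcal/mol (how far that range reaches from its median); what the margin covers is the correction's spread, not the error of a reaction energy. The coarser rule, worked on this step, gives -55.6 kcal/mol where the calculation has -54.7 kcal/mol: 0.9 kcal/mol apart, inside the coarser rule's margin of 1.1 kcal/mol. By the class's rule the estimate is -60.1 kcal/mol plus 4.5 kcal/mol, or -55.6 kcal/mol: a gap of 0.9 kcal/mol to the computed -54.7 kcal/mol, outside that rule's margin of 0.8 kcal/mol; on this step neither rule is the closer.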